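`C[n:7]1[n:5][c:9](-c2cccc(F)c2)[o:3][c:1]1=O`

Notes to self, reading the groups off the drawing. N7 carries a methyl group, C9 carries a meta-fluorophenyl group, and C1 carries an exocyclic carbonyl oxygen. N5 and O3 carry ring bonds alone. The step as drawn: `C[n:7]1[n:5][c:9](-c2cccc(F)c2)[o:3][c:1]1=O>>C[N-:7][N+:5]#[C:9]c1cccc(F)c1.O=[C:1]=[O:3]`. As drawn, from left to right, this step is a loss of carbon dioxide from a 1,3,4-oxadiazol-2(3H)-one to a nitrile imine.

The reactant is one five-membered heterocycle with two adjacent nitrogens, one oxygen and two carbons. Ring order, by label: C1, O3, C9, N5, N7, then back to C1. C1 is bonded to O3 and N7 in the ring, and C9 is bonded to O3 and N5. O3 is therefore the ring atom between the two carbons, and N5-N7 joins the two nitrogens.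

The right side of the arrow holds two separate molecules, so the ring has to open at two places. Two bonds break: C9-O3 and N7-C1. Cutting there divides the ring into a two-atom fragment, O3 and C1, and a three-atom fragment, C9, N5 and N7. The C1 fragment holds the exocyclic oxygen. The C9 fragment holds the methyl group on N7 and the meta-fluorophenyl group on C9.

C1-O3 rises to a double bond, and C1 now bears two double bonds to oxygen, one to O3 and one to the former carbonyl oxygen: that is the carbon dioxide. C9-N5 rises to a triple bond, and C9 now bears that triple bond and the aryl ring alone. N5 bears a formal plus charge and N7 a formal minus charge, with the methyl group as its one substituent. N5-N7 is a bond on both sides of the arrow and is drawn single in the product. The fluorine stays on its aryl ring as drawn, meta to the bond to C9.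

B3LYP-D3(BJ)/def2-SVP for energies, geometries and harmonic frequencies alike, an ideal gas at 298.15 K and 1 atm; in this class one molecule passes through the saddle point, and barriers count from the reactant at its lowest located minimum. A Gibbs free energy of activation adds to the electronic barrier the changes in zero-point energy, thermal enthalpy and, times minus the temperature, entropy. 55.3 kcal/mol in electronic energy, 50.0 kcal/mol in free energy: a correction of -5.3 kcal/mol. By itself the entropy term is -2.9 kcal/mol: on one molecule's way to the saddle point, translation and nearly all rotation stay as they were. Four in five of 83 counted reactions of the class show a correction from -5.7 kcal/mol to -4.2 kcal/mol, median -5.0 kcal/mol; here it lies inside that range. For a further reaction of the class: its electronic barrier less 5.0 kcal/mol, margin 0.8 kcal/mol: enough in at least four of five counted reactions. Here: 55.3 kcal/mol less 5.0 kcal/mol leaves 50.3 kcal/mol, against 50.0 kcal/mol computed: 0.3 kcal/mol apart, inside the margin.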